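Which bonds have to be made and which broken in `COC(=O)[c:5]1[n:2][n:9][cH:10][n:7][n:11]1.C[C:3]#[CH:1]>>COC(=O)[C@@:5]12[N:2]=[N:9][C@@H:10]([N:7]=[N:11]1)[C:3](C)=[CH:1]2`? As drawn, from left to right, this step is a Diels-Alder reaction of an azine with an alkyne. Two bonds form, C5-C1 and C10-C3, and none breaks.

What are the two molecules? The azine `COC(=O)[c:5]1[n:2][n:9][cH:10][n:7][n:11]1` is a six-membered ring of two carbons and four nitrogens, in the sequence C5, N2, N9, C10, N7, N11. C5 and C10 are its two carbons, and two nitrogens link them on each side. C5 carries the methyl ester group and C10 a hydrogen. The alkyne `[CH:1]#[C:3]C` has a hydrogen on C1 and a methyl group on C3.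

Which end of the alkyne meets which carbon of the ring? As drawn, C1, with its hydrogen, bonds to C5, with its ester group, and C3, with its methyl group, bonds to C10, with its hydrogen.

What becomes of the bonds already present? The triple bond C1-C3 becomes a double bond. In the ring, C5-N2, C5-N11, N9-C10 and N7-C10 each drops to a single bond, while N2-N9 and N11-N7 each rises to a double bond.

What is new in the product `COC(=O)[C@:5]12[CH:1]=[C:3](C)[C@H:10]([N:7]=[N:11]1)[N:9]=[N:2]2`? It is bicyclic, with C5 and C10 as bridgeheads joined by three two-atom bridges, two of nitrogen and one of carbon. C5 now bears the ester group, N2, N11 and C1, and C10 bears its hydrogen, N7, N9 and C3.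

Measured from the separated molecules, the two barriers share one level, B3LYP-D3(BJ)/def2-SVP, which also gave geometries and harmonic frequencies; each gas counts as ideal, 1 atm, 298.15 K; in this class two molecules meet at the saddle point. From electronic to Gibbs free energy a barrier adds three changes: zero-point energy, thermal enthalpy, and entropy times minus the temperature. For this step the calculation gives 10.6 kcal/mol in electronic energy and 23.9 kcal/mol in free energy: its correction is +13.3 kcal/mol. At the saddle point the two partners travel and tumble as one body; the free motion that is lost shows in the entropy term, +12.9 kcal/mol by itself. Among 182 steps of this class the correction runs from +12.5 kcal/mol to +16.4 kcal/mol in four cases of five, with +14.5 kcal/mol as its median; the step told here lies inside that range. An estimate for a further step of the class: its electronic barrier and 14.5 kcal/mol on top, give or take 2.0 kcal/mol; at least four counted steps in five bear that out. Here: 25.1 kcal/mol by the sum, 23.9 kcal/mol by the calculation: 1.2 kcal/mol apart, inside the margin.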